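The ethoxy member: `CCO[C:4]1=[C:7](Cl)[C:9](=[O:3])[C:10](=[O:8])[O:6]1>>CCO[C:4]([C:7](Cl)=[C:9]=[O:3])=[O:6].[C-:10]#[O+:8]`

The isopropyl member: `CC(C)[C:4]1=[C:7](Cl)[C:9](=[O:3])[C:10](=[O:8])[O:6]1>>CC(C)[C:4]([C:7](Cl)=[C:9]=[O:3])=[O:6].[C-:10]#[O+:8]`

The two reactions drawn here belong to one class: read from left to right, each is a loss of carbon monoxide from a furan-2,3-dione to an alpha-oxoketene.

Same in the ethoxy member and the isopropyl member: a five-membered ring with one oxygen and four carbons. Going round it: O6, C4, C7, C9, C10, and back to O6. C4 and C7 share the ring double bond, C7 carries the chlorine, C9 carries the carbonyl oxygen O3, and C10 carries the carbonyl oxygen O8. The reacting core is identical too. O6-C10 breaks and C10-C9 breaks, and no new bond forms between separate atoms. That frees C10 with O8 as carbon monoxide, and what's left of the ring is an open chain. In that chain O6-C4 rises to a double bond, C7-C4 drops to a single bond, and C9-C7 rises to a double bond; in the carbon monoxide C10-O8 rises to a triple bond. The one change is the group on C4: ethoxy in the ethoxy member, bound through its oxygen, and isopropyl in the isopropyl member, bound through its central carbon. C4 keeps all its neighbours, and it sits next to O6, the ring atom that loses C10. Products: carbon monoxide in both, plus an alpha-oxoketene with chlorine on C7 and the ketene end at C9 and O3. Its C4 carbonyl is an ester in the ethoxy member and a ketone in the isopropyl member.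

The numbers compared are electronic energies at B3LYP-D3(BJ)/def2-SVP; each structure is the one optimised in the gas phase, with the solvent model added by a single-point calculation; a gap is called only where it is larger than 1.0 kcal/mol; a barrier means, for both members, the height above the reactant at its lowest located minimum. For the ethoxy member the barrier in the gas phase is 20.8 kcal/mol, for the isopropyl member it is 30.7 kcal/mol; between the two lies a gap of 9.9 kcal/mol, the ethoxy member being the lower. In a conductor-like polarizable continuum model of toluene one finds a barrier of 23.0 kcal/mol for the ethoxy member and of 32.6 kcal/mol for the isopropyl member; the gap is 9.6 kcal/mol, and the lower barrier is the ethoxy member's. Set against the gas phase, the conductor-like model of toluene moves the ethoxy member's barrier by +2.2 kcal/mol and the isopropyl member's by +1.9 kcal/mol: the gap (the isopropyl member's barrier less the ethoxy member's) goes from +9.9 kcal/mol to +9.6 kcal/mol and so moves by 0.3 kcal/mol. Among 345 counted pairs that 238 reactions of the class form, 1.6 kcal/mol is the median size of a barrier's move and 0.2 kcal/mol that of a gap's; eight of ten gaps move by 0.5 kcal/mol or less; 196 of the pairs have a gap that is called in the gas phase: in the conductor-like model of toluene the order is kept in 185 of these, turned round in none and too close to call in 11; this pair is one of those counted. When a further pair of the class is taken up, the gap in the gas phase carries over to the conductor-like model of toluene as it is, within 0.5 kcal/mol in eight cases of ten; against a gap's 0.2 kcal/mol, a barrier's own median move is 1.6 kcal/mol: twice as much or more; how true the continuum model is lies outside these numbers. This pair's gap moves by 0.3 kcal/mol, within the allowance of 0.5 kcal/mol; the ethoxy member has the lower barrier in the gas phase and in the conductor-like model of toluene alike: the order holds.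

How often such an estimate holds was counted on some computed cases of the class; for further cases it may hold less often.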